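Bonds to make and break, read off `C[C@@H:5]1C[O:4][C:3](=O)[NH:9]1>>C[C@@H:5]1C[O:4]1.O=[C:3]=[NH:9]`: C5-O4 forms, C5-N9 breaks, C3-O4 breaks. What is called its class here: steps of two public data sets, computed anew, whose bonds form, break and change in order between the same elements and in the same pattern as this one's. The reactant is an oxazolidinone, a cyclic carbamate: a five-membered ring that runs from C5 through a methylene carbon to O4, on to C3 and N9, and back to C5. Worth keeping straight which atom carries what. C3 is the carbonyl carbon, with a doubly bonded oxygen outside the ring and single bonds to O4 and N9. N9 carries one hydrogen. O4 has the methylene carbon as its other neighbour. C5 is a stereocentre: besides N9 and the methylene carbon, it bears a methyl group and one hydrogen. One molecule goes in, two come out, and no other reagent is involved. C5-N9 and C3-O4 are both bonds of the five-membered ring, so the ring opens into two fragments. No bond to the methylene carbon changes, and the hydrogen on N9 stays put. At the saddle point C5, O4, C3 and N9 form a ring of four atoms. One product is methyloxirane, an epoxide, whose new three-membered ring holds C5, the methylene carbon and O4; C5 now bears O4 where it bore N9. The other is isocyanic acid: N9-C3 rises to a double bond, and C3 now carries two double bonds, one to N9 and one to its oxygen. Gas phase, electronic energies, barriers from the minimum at the reactant end of the path; the geometries come from B3LYP-D3(BJ)/def2-SVP. This step's barrier reads 97.8 kcal/mol at M06-2X/def2-TZVP and 95.7 kcal/mol at ωB97M-V/def2-TZVP, a move by -2.1 kcal/mol. The class's own record, 143 steps computed alike: a median move of -3.2 kcal/mol, eight of ten from -3.8 kcal/mol to -2.0 kcal/mol: this step lies inside that span. For a next step of this class computed alike: add the class's median to the barrier at M06-2X/def2-TZVP and allow for 1.2 kcal/mol: in eight of ten or more of these steps the sum lay that near the barrier at ωB97M-V/def2-TZVP. On this step itself 97.8 kcal/mol with the median added gives 94.6 kcal/mol, 1.1 kcal/mol from the 95.7 kcal/mol at ωB97M-V/def2-TZVP: within that allowance; without the median added the miss is 2.1 kcal/mol; this step is itself among the 143 steps counted.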